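`C[C:5]1(C)[O:8][CH:4]=[C:7]1C(=O)C(F)(F)F>>C[C:5](C)=[C:7](C(=O)C(F)(F)F)[CH:4]=[O:8]`

`C[C:5]1(C)[O:8][CH:4]=[C:7]1c1ccc(C(F)(F)F)cc1>>C[C:5](C)=[C:7](c1ccc(C(F)(F)F)cc1)[CH:4]=[O:8]`

Each of the two reactions drawn here, read from left to right, is a four-electron ring opening of a 2H-oxete.

The single change between the two structures is the group on C7. The trifluoroacetyl member carries a trifluoroacetyl group there, whose carbonyl carbon is bonded to C7 and bears a trifluoromethyl group. The 4-(trifluoromethyl)phenyl member carries a benzene ring, bonded to C7 through one ring carbon, with a trifluoromethyl group at the para position. Each reactant is a four-membered ring of one oxygen atom and three carbon atoms. In both members the ring runs from O8 to C4, on to C7, on to C5 and back to O8. C4 carries one hydrogen and is joined to C7 by the ring's double bond; C5 carries two methyl groups. The reaction breaks O8-C5 and forms no bond between atoms not already joined. In the same step O8-C4 rises to a double bond, C7-C5 rises to a double bond and C4-C7 drops to a single bond. The varied group thus sits on a ring atom directly bonded to C5, one end of the breaking bond, and that ring atom is itself an end of C4-C7 and of C7-C5. Each product is an alkene with an aldehyde group: C5 keeps its two methyl groups and is doubly bonded to C7, and C7 carries the varied group and a formyl group made up of C4 and O8. The product of the trifluoroacetyl member has two carbonyl groups on C7; that of the 4-(trifluoromethyl)phenyl member has one carbonyl group and the benzene ring on C7.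

The two barriers have the same kind of zero: the reactant at its lowest located minimum; gaps of 1.0 kcal/mol or less are left uncalled; electronic energy and the gas phase apply to every barrier here; no structure is optimised anew for either level: the geometries are those of B3LYP-D3(BJ)/def2-SVP.

At B3LYP/def2-SVP one finds a barrier of 20.0 kcal/mol for the trifluoroacetyl member and of 25.1 kcal/mol for the 4-(trifluoromethyl)phenyl member; between the two lies a gap of 5.1 kcal/mol, the trifluoroacetyl member being the lower.

At B3LYP-D3(BJ)/def2-SVP, the trifluoroacetyl member has a barrier of 18.9 kcal/mol and the 4-(trifluoromethyl)phenyl member one of 24.1 kcal/mol; the gap is 5.2 kcal/mol, and the lower barrier is the trifluoroacetyl member's.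

With the change of level the trifluoroacetyl member's barrier moves by -1.1 kcal/mol and the 4-(trifluoromethyl)phenyl member's by -1.0 kcal/mol; with its sign, as the 4-(trifluoromethyl)phenyl member's barrier less the trifluoroacetyl member's, the gap reads +5.1 kcal/mol and then +5.2 kcal/mol: a move of 0.1 kcal/mol.

For the 368 pairs counted in this class, which 264 reactions make up, barriers move by 0.5 kcal/mol in the median, gaps by 0.2 kcal/mol, each taken without its sign; in eight of ten pairs the gap moves by 0.4 kcal/mol at most; the order that is called at B3LYP/def2-SVP, in 294 pairs, stands at B3LYP-D3(BJ)/def2-SVP in 290, is turned round in none and is too close to call in 4; the count takes in this pair too.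

If a further pair of this class is in question, the gap at B3LYP/def2-SVP stands for the gap at B3LYP-D3(BJ)/def2-SVP, give or take 0.4 kcal/mol in eight cases of ten; a barrier by itself moves by 0.5 kcal/mol in the median, at least twice as far as a gap (0.2 kcal/mol); these numbers are on the change of level alone, not on how true either level is.

For this pair the gap's move is 0.1 kcal/mol: within the 0.4 kcal/mol that covers eight cases of ten; the order of the two holds, with the trifluoroacetyl member the lower at B3LYP/def2-SVP as at B3LYP-D3(BJ)/def2-SVP.

How often such an estimate holds was counted on some computed cases of the class; for further cases it may hold less often.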